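How far does the barrier for `CC[C:5]1=[CH:9][C:1](=O)[C@H:7]1Cl` going to `CC/C(C=C=O)=C/Cl` depend on the level of theory?

Let's begin with the drawing, before any energy. The reactant is a four-membered ring of C1, C9, C5 and C7. C1 carries the carbonyl oxygen. Its neighbour C7 carries the chlorine and a hydrogen, C5 carries the ethyl group, and C9 carries a hydrogen. The ring's carbon-carbon double bond lies between C5 and C9.

Now compare that with the product. Every substituent stays on its own atom, but C1 and C7 are no longer joined: C1-C7 breaks and the ring is gone. C1-C9 rises to a double bond, and C5-C7 rises to a double bond as well. C9-C5 drops to a single bond. C1 now has two double bonds, one to oxygen and one to C9, and the chlorine sits on the end of an open chain.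

As drawn, from left to right, this step is an electrocyclic ring opening of a cyclobutenone to a vinylketene.

The saddle point and the minima on both sides were optimised at B3LYP-D3(BJ)/def2-SVP. Every other level here is a single point on those geometries. For the numbers, what follows is electronic energy at B3LYP-D3(BJ)/def2-SVP in the gas phase wherever nothing else is named, with each barrier counted from the reactant at its lowest located minimum.

That leaves three questions. What does each other level do to the barrier? How high is the barrier at each of them? And what energy separates the two sides?

Take the shifts one at a time, beginning with the level whose name differs from the geometry's level in its basis set alone. Set against B3LYP-D3(BJ)/def2-SVP, B3LYP-D3(BJ)/def2-TZVP//B3LYP-D3(BJ)/def2-SVP lowers the barrier, counted from the reactant at its lowest located minimum, by 1.6 kcal/mol, both in electronic energy in the gas phase.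

Next comes a different functional with that same basis set. Set against B3LYP-D3(BJ)/def2-SVP, PBE0-D3(BJ)/def2-TZVP//B3LYP-D3(BJ)/def2-SVP raises the barrier, counted from the reactant at its lowest located minimum, by 1.6 kcal/mol, both in electronic energy in the gas phase.

The third level also has that basis set and brings another functional. Set against B3LYP-D3(BJ)/def2-SVP, ωB97M-V/def2-TZVP//B3LYP-D3(BJ)/def2-SVP raises the barrier, counted from the reactant at its lowest located minimum, by 2.5 kcal/mol, both in electronic energy in the gas phase.

Now for the barriers themselves, where one further level joins the list in second place, B3LYP/6-31G(d). On the geometries optimised at B3LYP-D3(BJ)/def2-SVP, the saddle point's and those of the minima on both sides, the barrier in electronic energy above the reactant at its lowest located minimum in the gas phase comes to 33.7 kcal/mol at B3LYP-D3(BJ)/def2-SVP, 34.7 kcal/mol at B3LYP/6-31G(d), 32.1 kcal/mol at B3LYP-D3(BJ)/def2-TZVP, 35.2 kcal/mol at PBE0-D3(BJ)/def2-TZVP and 36.2 kcal/mol at ωB97M-V/def2-TZVP.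

The last question concerns the two ends of the step, the open chain and the ring. Between them the calculation finds a reaction energy of -3.4 kcal/mol in electronic energy between the separate, relaxed molecules of the two sides at B3LYP-D3(BJ)/def2-SVP in the gas phase.

With the basis set changed, the figure is a reaction energy of -5.0 kcal/mol in electronic energy between the separate, relaxed molecules of the two sides at B3LYP-D3(BJ)/def2-TZVP//B3LYP-D3(BJ)/def2-SVP in the gas phase.

The next two levels bring a reaction energy of -0.3 kcal/mol in electronic energy between the separate, relaxed molecules of the two sides at PBE0-D3(BJ)/def2-TZVP//B3LYP-D3(BJ)/def2-SVP in the gas phase and a reaction energy of -0.7 kcal/mol in electronic energy between the separate, relaxed molecules of the two sides at ωB97M-V/def2-TZVP//B3LYP-D3(BJ)/def2-SVP in the gas phase.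

The remaining level closes the list with a reaction energy of -0.8 kcal/mol in electronic energy between the separate, relaxed molecules of the two sides at B3LYP/6-31G(d)//B3LYP-D3(BJ)/def2-SVP in the gas phase.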